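A: In `[c:7]1(cc(n(c(c1[N+]([O-])=O)=O)Cc1ccc(-c2ccccc2-c2nn[nH]n2)cc1)CCCC)[O-:9].C([CH2:5][Br:2])=C>>c1(=O)n(Cc2ccc(-c3c(cccc3)-c3n[nH]nn3)cc2)c(c[c:7]([O:9][CH2:5]C=C)c1[N+](=O)[O-])CCCC.[Br-:2]` O9-C5 forms and C5-Br2 breaks. The drawing shows a substitution of halide by an aryloxide.

B: Read the two partners for me.

A: In the reactants O9 carries a formal negative charge and is bonded to C7 of the ring, next to the ring carbon that bears the nitro group. C5 is a methylene bonded to Br2 and to the alkene carbon of the allyl chain. In the products O9 is neutral and bonded to both C7 and C5, and Br2 is a bromide anion.

B: Then these are the open questions. How high is the saddle point between those two pictures? In which kind of energy does that height stand? From which zero is it counted?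

A: Take the convention first: the zero is the separate molecules, with gas-phase electronic energy, if nothing else is said. Both energies and geometries stem from OrbMol v2, a neural network potential.

B: Begin with the bare electronic energy.

A: In the calculation the saddle point of this step carries a barrier of 6.6 kcal/mol in electronic energy above the separate molecules. The path was traced from a single initial conformer.

B: Go on to the next kind of energy.

A: The barrier counted from the isolated molecules grows by 13.9 kcal/mol as free energy (Grimme's treatment of low modes, 1 atm and 298 K) takes the place of electronic energy. The step now has a barrier of 20.5 kcal/mol in free energy above the separate molecules.

B: What does that treatment of the low modes do?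

A: The entropy of each vibration is placed between that of a harmonic oscillator and that of a free rotor, the softer the vibration the closer to the rotor, while zero-point energy and enthalpy stay harmonic.

B: The separate molecules are one zero. Which other zero does the calculation offer?

A: Counted differently, the same saddle point carries a barrier of 12.2 kcal/mol in electronic energy above the complex of the two partners. From the complex of the two partners the electronic barrier is 5.6 kcal/mol higher than from the separate molecules.

B: And the free energy on that count?

A: There the step has a barrier of 12.5 kcal/mol in free energy above the complex of both partners. The potential imitates ωB97M-V with def2-TZVPD.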